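Take the open chain at the reactant end of the path, with every bond still as drawn: `C/[CH:7]=[CH:8]/[CH-:6][N+:1]#[C:5]c1cc(F)cc(F)c1`. I read it from the left, as I would read any substrate. A methyl group sits on C7, C7 is double-bonded to C8, and C8 is joined to C6, which carries the negative charge and one hydrogen. C6 is bonded to N1, which carries the positive charge, and N1 is triple-bonded to C5. C5 holds the difluorophenyl ring. The other side of the arrow is `C[C@H:7]1[CH:8]=[CH:6][N:1]=[C:5]1c1cc(F)cc(F)c1`. That molecule contains a five-membered ring and carries no formal charges. No atom comes or goes between the two drawings.

As drawn, from left to right, this step is a 1,5-electrocyclisation of a C-vinyl nitrile ylide.

The drawing asks for one new bond: C5-C7 forms, and the ring closes through it. C8-C7 drops to a single bond, N1-C5 drops to a double bond, and C6-C8 rises to a double bond. C7 ends up as a ring carbon bearing its methyl group and one hydrogen, and C5 keeps the difluorophenyl ring.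

What a drawing cannot tell me is how much energy this ring closure costs, where on the way the barrier stands, and how far the bonds have moved when it is reached. For those I turn to the calculation. Here the level is B3LYP-D3(BJ)/def2-SVP in the gas phase, energies are told in electronic energy and a barrier is measured from the minimum at the reactant end of the path, save where something else is named. By bond order is meant the Wiberg bond order in the IAO basis.

Look at C5 and C7, the two atoms of the new bond. Once 24% of the stretch of the path in which the bonds change lies behind, the electronic energy at B3LYP-D3(BJ)/def2-SVP in the gas phase has come to 11.0 kcal/mol above the minimum at the reactant end of the path; C5-C7 measures 2.54 Å (bond order 0.24).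

Where does the transition state lie? 33% of the stretch of the path in which the bonds change lies before the transition state. How high is it? In the calculation the climb comes out as an 11.3 kcal/mol barrier at B3LYP-D3(BJ)/def2-SVP in the gas phase, in electronic energy, above the minimum at the reactant end of the path. Next to it stands an 8.9 kcal/mol barrier at ωB97M-V/def2-TZVP//B3LYP-D3(BJ)/def2-SVP in the gas phase, in electronic energy, above the minimum at the reactant end of the path.

How far has the bond change come at that point? Judged by how far the bond change has come at the transition state, 25% (under 40% early, over 60% late), the transition state is early; the per cent of the stretch says where it lies on the way, which is another measure. Where in the stretch does C5-C7 reach the middle of its change? C5-C7 is half changed at 51% of the stretch of the path in which the bonds change. The path has a single stage.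

On the other side of the pass, C5 and C7 are the atoms to look at again. Once 99% of the stretch of the path in which the bonds change lies behind, the electronic energy at B3LYP-D3(BJ)/def2-SVP in the gas phase has come to 17.6 kcal/mol below the minimum at the reactant end of the path; C5-C7 measures 1.66 Å (bond order 0.94). At 99% of that stretch the path is not yet at its end: the energy there lies 23.0 kcal/mol above the minimum at the product end of the path. The step as drawn has a reaction energy of -40.6 kcal/mol at B3LYP-D3(BJ)/def2-SVP in the gas phase, in electronic energy, between the minima at the two ends of the path. B3LYP-D3(BJ)/def2-SVP puts this step's reaction energy too high: on the same geometries ωB97M-V/def2-TZVP gives -49.4 kcal/mol.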